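The groups that sit on and beside the reacting atoms can be read off the reaction as drawn: `C/[N+:3]([CH2-:5])=[CH:7]\C#N.C1CC1[CH:9]=[CH2:2]>>C[N:3]1[CH2:5][CH2:2][C@H:9](C2CC2)[C@H:7]1C#N`. The step drawn here, read from left to right, is a 1,3-dipolar cycloaddition of an azomethine ylide to an alkene. In the ylide `[CH2-:5]/[N+:3](C)=[CH:7]/C#N`, three atoms carry the reaction: C5, N3 and C7. C5 is a methylene end with two hydrogens and a formal negative charge, and it bears no further group. N3, in the middle, holds the formal positive charge and a methyl group. C7 carries one hydrogen and a cyano group, and it is joined to N3 by a double bond as drawn. The two ends of this unit differ: one is unsubstituted, the other bears the cyano group. The alkene `[CH2:2]=[CH:9]C1CC1` also has two different ends. C2 is a terminal methylene carbon with two hydrogens. C9 carries one hydrogen and a cyclopropyl group, so a three-membered ring stands directly beside the double bond.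

The drawing pairs these ends in one way. C7-C9 forms between the cyano-bearing carbon of the ylide and the cyclopropyl-bearing carbon of the alkene. C5-C2 forms between the two methylene carbons. Two new bonds thus join the partners in the same step. C9-C2 drops to a single bond, and so does N3-C7. No bond of the drawing breaks. C5-N3 is drawn as a single bond on both sides, so the drawing alone shows no change in it. The product `C[N:3]1[CH2:5][CH2:2][C@H:9](C2CC2)[C@H:7]1C#N` carries no formal charges and is a five-membered ring of one nitrogen and four carbons. Going round this ring, the atoms run N3, C5, C2, C9, C7 and back to N3. The methyl group stays on N3, the cyano group on C7 and the cyclopropyl group on C9, so the two substituted carbons are neighbours, and C5 and C2 are the two methylene carbons of the ring. C7 and C9 are both drawn as stereocentres, each with one hydrogen. The cyano group and the cyclopropyl ring are drawn unchanged from left to right. The transition state of this step has the exo shape.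

Counted from the complex of the two partners, the energies are electronic, at B3LYP-D3(BJ)/def2-SVP in the gas phase; how far a bond has come is measured by the share made of its change in Wiberg bond order from end to end of the path. This step's barrier is 5.0 kcal/mol and its reaction energy -46.3 kcal/mol. At the saddle point C7-C9 measures 2.52 Å (bond order 0.22) and C5-C2 measures 2.30 Å (bond order 0.32). At the saddle point the two forming bonds have come 26% of their way on the mean; its class, 258 steps computed alike, has a median of 27%, with eight of ten from 20% to 30%: this step lies inside that span. Halved at the median of their reaction energies, -43.0 kcal/mol, these steps show a median of 26% at the saddle points of the more downhill half and of 27% in the other half: in this class the two halves do not part clearly; this step is of the more downhill half. Its class beside two others computed alike, in the order of their median reaction energies; each gives that median and the median of how far the bonds have come at the saddle points: this step's class, 258 steps: -43.0 kcal/mol, 27%; a 1,3-dipolar cycloaddition of an azide to an alkene, 434 steps: -21.0 kcal/mol, 35%; a cheletropic loss of carbon monoxide from a cyclic ketone to a diene, 333 steps: +28.4 kcal/mol, 58%. For steps of this kind the more reliable ωB97M-V/def2-TZVP puts the reaction energy about 9 kcal/mol lower than B3LYP-D3(BJ)/def2-SVP does, which would make it about -55 kcal/mol for this step. At ωB97M-V/def2-TZVP the median reaction energy for this step's class would be about -52 kcal/mol in place of -43.0 kcal/mol.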